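`[H]/N=[C:9](/N)[C:5](=C)[C:8](C)=[O:4]`

Four atoms carry the whole change in this rearrangement: at the saddle point C9, C5, C8 and O4 form a ring of four atoms. The step reads `[H]/N=[C:9](/N)[C:5](=C)[C:8](C)=[O:4]>>[H]/N=[C:9](/N)[O:4][C:8](C)=[C:5]=C`. In the reactant `[H]/N=[C:9](/N)[C:5](=C)[C:8](C)=[O:4]` the amidine carbon C9 is bonded to C5, which also bears a terminal methylene group and the acetyl carbon C8; O4 is the carbonyl oxygen on C8. In the product `[H]/N=[C:9](/N)[O:4][C:8](C)=[C:5]=C` the amidine carbon is attached to oxygen. C9-O4 forms and C9-C5 breaks. C8-O4 drops to a single bond, and C8-C5 rises to a double bond, so that C5 becomes the central carbon of an allene. The amidine group thus migrates from carbon to oxygen across the C5-C8 link.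

The saddle point and the minima on both sides of it were optimised at B3LYP-D3(BJ)/def2-SVP in the gas phase; every other level discussed below is a single point on those geometries. Two questions are open. How high is the barrier of this migration? And by how much does the number differ among the three levels applied to this saddle point?

A convention is needed for the energies: barriers are counted from the minimum at the reactant end of the path; unless something else is named they are given in electronic energy, in the gas phase, at B3LYP-D3(BJ)/def2-SVP.

The shifts come before the barriers. The dispersion correction is treated as a term of its own: at B3LYP-D3(BJ)/def2-SVP, in electronic energy, the D3(BJ) dispersion term moves the barrier, counted from the minimum at the reactant end of the path, by 0.6 kcal/mol, which counts as about the same. For the change of both functional and basis set, set against B3LYP-D3(BJ)/def2-SVP, M06-2X/def2-TZVP//B3LYP-D3(BJ)/def2-SVP raises the barrier, counted from the minimum at the reactant end of the path, by 4.9 kcal/mol, both in electronic energy in the gas phase.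

As for the barriers themselves, on the geometries optimised at B3LYP-D3(BJ)/def2-SVP, the saddle point's and those of the minima on both sides, the barrier in electronic energy above the minimum at the reactant end of the path in the gas phase comes to 78.2 kcal/mol at B3LYP-D3(BJ)/def2-SVP, 77.6 kcal/mol at B3LYP/def2-SVP and 83.1 kcal/mol at M06-2X/def2-TZVP.

The energy balance between the two ends of the path is a separate matter. The geometry's own level yields a reaction energy of 28.9 kcal/mol in electronic energy between the minima at the two ends of the path at B3LYP-D3(BJ)/def2-SVP in the gas phase. Leaving out the dispersion term, the calculation gives a reaction energy of 27.4 kcal/mol in electronic energy between the minima at the two ends of the path at B3LYP/def2-SVP//B3LYP-D3(BJ)/def2-SVP in the gas phase. The third level returns a reaction energy of 25.6 kcal/mol in electronic energy between the minima at the two ends of the path at M06-2X/def2-TZVP//B3LYP-D3(BJ)/def2-SVP in the gas phase.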